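`C[c:8]1[c:3](N)o[cH:7][c:6]1O`

The bonds to make and break all lie among C3, C6, C7 and C8: `C[c:8]1[c:3](N)o[cH:7][c:6]1O>>C[C:8]1=[C:6](O)[C@H:7]2O[C@:3]21N`. A class here gathers steps in which the same bonds change; in this step a carbon-carbon bond forms, an aromatic carbon-carbon bond becomes a double bond, two aromatic carbon-carbon bonds become single bonds and two aromatic carbon-oxygen bonds become single bonds; its fellow members are steps that start from one molecule, from a public data set, recomputed here. The sorting looks at the changing bonds and at which of them share an atom, at nothing beyond in the molecule; the members hold up to 10 non-hydrogen atoms.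

Note to self, reading the drawing. The reactant is a furan: the ring oxygen links C3 and C7, and the carbon path between them runs C3, C8, C6, C7. C3 carries an amino group, C8 a methyl group, C6 a hydroxyl group and C7 a hydrogen. In a Kekulé drawing the ring has its double bonds at C3-C8 and C6-C7, with C6-C8 single between them. C3 and C7 are the two carbons attached to the ring oxygen, and they have no direct bond in the reactant. In this step C3-C7 forms, a new bond between those two carbons. C3-C8 drops to a single bond, C6-C7 drops to a single bond, and C6-C8 rises to a double bond. The product `C[C:8]1=[C:6](O)[C@H:7]2O[C@@:3]12N` has two new rings sharing C3-C7: a four-membered carbon ring of C3, C8, C6 and C7 holding the C6-C8 double bond, and a three-membered ring of C3, C7 and the oxygen. C3 now bears the amino group, the oxygen, C7 and C8; C7 bears its hydrogen, the oxygen, C3 and C6.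

On geometries from B3LYP-D3(BJ)/def2-SVP throughout: electronic energies in the gas phase, with barriers from the minimum at the reactant end of the path. -2.7 kcal/mol: by so much this step's barrier moves from B3LYP-D3(BJ)/def2-SVP, 77.7 kcal/mol, to ωB97M-V/def2-TZVP, 75.0 kcal/mol. Of its class 61 steps are computed alike: for them that move has a median of -2.3 kcal/mol, and eight of ten lie between -3.2 kcal/mol and -1.2 kcal/mol: this step lies inside that span. For a next step of this class computed alike, add the class's median to its barrier at B3LYP-D3(BJ)/def2-SVP and allow 1.1 kcal/mol either way for the barrier at ωB97M-V/def2-TZVP: eight of ten or more of the counted steps lay inside. With nothing added this step's barriers at B3LYP-D3(BJ)/def2-SVP and at ωB97M-V/def2-TZVP lie 2.7 kcal/mol apart; once the median is added the distance is 0.4 kcal/mol (the sum: 75.4 kcal/mol): within the allowance. The 61 steps counted include this step.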